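I start with what is drawn. The methyl member is `C[C:9]#[C:1][CH:6]=O` and the ethynyl member is `C#C[C:9]#[C:1][CH:6]=O`. Both carry a formyl group on C1, and C1 is joined to C9 by a triple bond. H6 sits on C6. The group that varies sits on C9 itself.

What must happen? C6-H6 breaks. C9-H6 forms. The reacting atoms C6, C1, C9 and H6 make a ring of four atoms at the transition state. The methyl member ends as `C[CH:9]=[C:1]=[C:6]=O`, the ethynyl member as `C#C[CH:9]=[C:1]=[C:6]=O`. I note that the changed group stands on an atom that gains a bond, the atom that receives H6.

Now the expectation from the structures alone. The forecaster pictured C9 as short of electron density while H6 is shared between the two carbons. It reasoned that a methyl group would feed that centre and would soften the bending there. The forecaster thought the ethynyl group would pull density away from C9. It also argued that the conjugation of the two triple bonds would lower the starting point of the ethynyl member, and that the transition state would gain less from it. The forecaster therefore expected the methyl member to have the smaller barrier. It judged that the gap should be modest, since the common carbonyl and hydrogen motions would carry the reorganisation.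

I fix the convention: barriers are counted from the minimum at the reactant end of the path; unless something else is named they are given in electronic energy, in the gas phase, at ωB97M-V/def2-TZVP//B3LYP-D3(BJ)/def2-SVP. On which member comes out below, the blind forecast that the methyl member would have the lower barrier holds: the barrier in electronic energy above the minimum at the reactant end of the path at ωB97M-V/def2-TZVP//B3LYP-D3(BJ)/def2-SVP in the gas phase for the ethynyl member, 82.6 kcal/mol, is higher than that for the methyl member, 76.8 kcal/mol. I put the two side by side: the barrier in electronic energy above the minimum at the reactant end of the path at ωB97M-V/def2-TZVP//B3LYP-D3(BJ)/def2-SVP in the gas phase of the ethynyl member lies 5.8 kcal/mol above that of the methyl member. The blind forecast of 2.0 kcal/mol for the gap by which the methyl member would lie below the other, both barriers taken in electronic energy above the minimum at the reactant end of the path at ωB97M-V/def2-TZVP//B3LYP-D3(BJ)/def2-SVP in the gas phase, came out 3.8 kcal/mol too small.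

Next I ask where each step ends. In the calculation, the reaction energy in electronic energy between the minima at the two ends of the path at ωB97M-V/def2-TZVP//B3LYP-D3(BJ)/def2-SVP in the gas phase for the methyl member, -0.3 kcal/mol, and that for the ethynyl member, -0.2 kcal/mol, are about the same.

Then the transition states. One definition is needed: by bond order is meant the Wiberg bond order in the IAO basis, by charge the IAO charge, at B3LYP-D3(BJ)/def2-SVP. As for the position on the path, the transition state is early in both members. For the two bonds to H6, at the transition state of the methyl member, C6-H6 is further along than C9-H6. Across the pair, the two members are about the same in the share of its change in bond order that C9-H6 has made, the share of its change in bond order that C6-H6 has made, the charge on H6 and the charge on C6, all at the transition state. I finish at the carbon that bears the group: the charge on C9 at the transition state of the methyl member, 0.13 e, is more positive than that at the transition state of the ethynyl member, 0.10 e.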